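`C1(=O)NC(O[C@@]1(C(F)(F)F)c1[c:8]([nH:7]c(-c2ccc3ccccc3c2)cc1)=[O:4])=O.C[OH:5]`

How high is the barrier of the step below, and how long are N7-H7 and H5-O5 at its transition state?

The reaction as drawn is `C1(=O)NC(O[C@@]1(C(F)(F)F)c1[c:8]([nH:7]c(-c2ccc3ccccc3c2)cc1)=[O:4])=O.C[OH:5]>>O1[C@@](C(NC1=O)=O)(C(F)(F)F)c1ccc([n:7][c:8]1[OH:4])-c1cc2ccccc2cc1.C[OH:5]`. The substrate has a six-membered ring with one nitrogen. In that ring N7 bears H7, and C8 bears O4 through a double bond. The ring carbon next to C8 carries a five-membered ring with a trifluoromethyl group, and the ring carbon next to N7 carries a naphthyl group. Methanol holds H5 on O5. In the product, the former H5 sits on O4, the former H7 sits on O5, N7 bears no hydrogen, and C8-O4 becomes a single bond. So O4-H5 and H7-O5 form, and N7-H7 and H5-O5 break.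

As drawn, the step is a proton shift from a nitrogen to the oxygen of the carbonyl group beside it, with methanol carrying the proton.

The forecaster had the structures, the changing bonds, the method and the questions, but no number. The forecaster pictured methanol bridging the ring, with O5 accepting H7 from N7 and H5 donating to O4. It reasoned that both protons would move in one concerted cyclic event. The forecaster reasoned that a shift with no bridge would be very high in energy and that nearly linear proton transfers through methanol would relieve this. It expected some cost from compressing the cyclic arrangement and from charge separation at the saddle point. The forecaster judged that the group beside C8 would make N7-H7 more acidic and O4 less basic, and that these effects would roughly cancel. The forecaster concluded with a single figure for the barrier. Transfer between two oxygens should be tight and nearly symmetric, so H5 should sit close to the middle and H5-O5 should be stretched. The forecaster expected N7-H7 to stretch as well because the acidified ring should give up its proton readily, with H7 roughly shared between N7 and O5.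

Behind both energies and geometries stands a neural network potential, OrbMol v2. The potential was fitted to ωB97M-V with def2-TZVPD. A small network taught on like steps at the potential's target DFT level adjusted the electronic energies and left the geometries unchanged.

The measure is gas-phase electronic energy, from the two partners' complex.

The computation yields an activation barrier of 14.9 kcal/mol. The blind guess of 14.0 kcal/mol for the barrier proved 0.9 kcal/mol too low. The step as a whole comes with an energy change of 2.8 kcal/mol from start to end of the path, with the products together as one complex. The start is one located arrangement of the partners, in one conformer, which need not be the lowest.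

Now the transition state. The bond orders are of Wiberg's kind, from GFN2-xTB. Among the forming bonds, H7-O5 at the saddle point, 1.19 Å, is shorter than O4-H5, 1.26 Å. Their computed values there are an O4-H5 bond order of 0.36 at the transition state and an H7-O5 bond order of 0.48. The carbonyl bond shows a C8-O4 bond order of 1.33. The product side has O4-H5 at 0.99 Å at the product end of the path and H7-O5 measuring 0.97 Å at the path's end.

The breaking bonds at the transition state carry an N7-H7 bond order of 0.38 in the transition state and an H5-O5 bond order of 0.48. On the nitrogen side, the optimised structures have an N7-H7 distance of 1.02 Å at the reactant end and N7-H7 measuring 1.31 Å in the transition structure. The guess of 1.27 Å for N7-H7 proved 0.04 Å too short. On the methanol side, the same structures have H5-O5 at 0.98 Å in the path's first minimum and H5-O5 measuring 1.17 Å at the saddle point. The forecast of 1.20 Å for H5-O5 was 0.03 Å too long. The electronic energies include no zero-point energy, and a hydrogen moves in this step.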